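On the board we have a three-membered ring of two carbons and one oxygen. One ring carbon carries an exocyclic methylene group, the other a hydroxyl group and a vinyl group. The whole step reads `C=C1O[C:2]1([OH:5])[CH:6]=[CH2:3]>>C=C1O/[C:2]1=[CH:6]/[CH2:3][OH:5]`. The hydroxyl group travels along the vinyl arm: C3-O5 forms and C2-O5 breaks, and the reacting atoms close a ring of four atoms at the transition state.

In the order reactant end of the path, transition state, product end, the bonds that change have these Wiberg orders (IAO basis, at B3LYP-D3(BJ)/def2-SVP): C3-O5 0.01, 0.46, 0.99; C2-O5 1.06, 0.38, 0.00; C3-C6 1.94, 1.44, 1.02; C2-C6 1.02, 1.34, 1.80.

C2-O5 is the bond from the ring carbon to the hydroxyl oxygen, and C3-O5 joins that oxygen to the terminal methylene carbon of the vinyl group. By the computed orders, among the bonds that form or break the one furthest along at the transition state is C2-O5, which breaks, at 64% of its change in bond order; the one least far along is C3-O5, which forms, at 46%. In the mode that belongs to the single imaginary frequency of 684i cm-1 at the transition state, C3-O5 has the largest share of the stretching of the two forming and breaking bonds: 59%.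

In e, and once more in the order reactant end of the path, transition state, product end, the labelled atoms bear these IAO charges, at B3LYP-D3(BJ)/def2-SVP: C3 -0.27, -0.08, -0.01; C6 -0.15, -0.27, -0.21; C2 0.37, 0.36, 0.20; O5 -0.48, -0.65, -0.53.

O5 is the hydroxyl oxygen, and it keeps its hydrogen throughout the drawing. In the calculation, at the transition state O5 is more negative than at the reactant end of the path, by 0.17 e, and than at the product end, by 0.12 e. C3 is the outer carbon of the vinyl group, a methylene end on both sides of the arrow, with C6 as its neighbour. We read from the computed charges that the largest shift toward positive charge among the labelled atoms on the way to the transition state is C3's: 0.19 e. The Wiberg orders of an atom's own changing bonds, summed at the reactant end of the path, then at the transition state, then at the product end: O5 (C3-O5 and C2-O5): 1.07, 0.84, 0.99, with its lowest value at the transition state; C3 (C3-O5 and C3-C6): 1.95, 1.90, 2.01, with a value at the transition state that is neither its lowest nor its highest by as much as 0.10. Of every 100 labelled atoms, in the steps computed for this set as this one was, that have two or more changing bonds and are more negative at the transition state than at either end of the path, the sum of these bonds' orders is lowest at the transition state, by 0.10 or more against both ends, in 95, neither lowest nor highest by that much in 5, and highest in 0; O5 is one of the 95 with the lowest sum at the transition state.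

For this passage of the hydroxyl group from the ring carbon to the end of the vinyl arm, the calculation gives an 83.3 kcal/mol barrier in electronic energy above the minimum at the reactant end of the path at ωB97M-V/def2-TZVP//B3LYP-D3(BJ)/def2-SVP in the gas phase.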